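In the reaction `N#C[C:8]1=[CH:4][C@H:5]2[CH2:6][CH2:3][C@@H:7]1[C:2]([N+](=O)[O-])=[C:9]2C(F)(F)F>>N#C[c:8]1[cH:7][c:2]([N+](=O)[O-])[c:9](C(F)(F)F)[cH:5][cH:4]1.[CH2:3]=[CH2:6]`, the bridgehead carbons C5 and C7 each carry one hydrogen, and the groups sit on their neighbours: C7 is bonded to C8, which bears a cyano group, and to C2, which bears a nitro group, while C5 is bonded to C9, which bears a trifluoromethyl group, and to C4, which bears a hydrogen. The step drawn here, read from left to right, is a retro-Diels-Alder loss of an alkene from a bicyclooctadiene to an arene. The reactant `N#C[C:8]1=[CH:4][C@H:5]2[CH2:6][CH2:3][C@@H:7]1[C:2]([N+](=O)[O-])=[C:9]2C(F)(F)F` has three bridges between C5 and C7. One holds the double bond C4-C8, another holds the double bond C2-C9, and the third consists of the methylene groups C3 and C6, joined by a single bond. Any two of these bridges, with the two bridgehead carbons, make up a six-membered ring. The bonds C5-C6 and C7-C3 break, and no bond forms between atoms that are unbonded in the reactant. The methylene carbons C3 and C6 make up one product, ethene `[CH2:3]=[CH2:6]`, in which C3-C6 rises to a double bond. The carbons C8, C7, C2, C9, C5 and C4 make up the benzene ring of the other product, `N#C[c:8]1[cH:4][cH:5][c:9](C(F)(F)F)[c:2]([N+](=O)[O-])[cH:7]1`. In that ring, C5-C4, C5-C9, C8-C7 and C7-C2, all single bonds in the reactant, gain double-bond character, and C4-C8 and C2-C9, double bonds in the reactant, become ring bonds of the arene. On the ring, the nitro and trifluoromethyl groups stand ortho to each other, and the cyano group stands para to the trifluoromethyl group. The stereocentres C5 and C7 of the reactant are ring carbons with one hydrogen each in the arene, and they are stereocentres there no longer. The geometries come from B3LYP-D3(BJ)/def2-SVP and stay the same at both levels; all energies are electronic energies in the gas phase; reaction energies are differences between the separate, relaxed molecules of the two sides. For this step the calculation gives a reaction energy of 4.8 kcal/mol at M06-2X/def2-TZVP and of 8.2 kcal/mol at ωB97M-V/def2-TZVP: the reaction energy shifts by +3.4 kcal/mol. Within the class, over 149 counted steps, the median shift is +3.3 kcal/mol, with eight of ten between +2.9 kcal/mol and +3.8 kcal/mol; this step is among those counted and lies inside that span. With a further step of this class in hand, its reaction energy at M06-2X/def2-TZVP plus 3.3 kcal/mol stands for the one at ωB97M-V/def2-TZVP, give or take 0.5 kcal/mol, that span's farthest reach from its median; the margin is on the shift between the two levels alone, not on how accurate either level is. For this step the rule yields 4.8 kcal/mol plus 3.3 kcal/mol, that is 8.1 kcal/mol; the calculation at ωB97M-V/def2-TZVP has 8.2 kcal/mol, 0.1 kcal/mol away, inside the margin.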